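I start from the drawing: `Cl[Si:5]Cl.CC[SiH3:3]>>CC[SiH2:3][SiH:5](Cl)Cl`. Si5 carries two chlorine atoms and nothing else. Si3 carries an ethyl group, two further hydrogens and H3. Two bonds form, Si5-Si3 and Si5-H3. One bond breaks, Si3-H3. So H3 moves from Si3 to Si5, and the two silicon atoms end up joined. The ethyl group stays on Si3 and the two chlorine atoms stay on Si5. Si3 keeps its two further hydrogens.

The step drawn here, read from left to right, is an insertion of a silylene into the Si-H bond of a hydrosilane. The silylene in this step bears two chlorine atoms on its silicon.

How high is the saddle point of this step? And which of its numbers do I call the barrier? I need a convention before I answer. I fix one now: what follows is electronic energy at ωB97M-V/def2-TZVP on geometries from B3LYP-D3(BJ)/def2-SVP in the gas phase, with each barrier counted from the separated molecules, wherever nothing else is named. The calculation finds a barrier of 16.5 kcal/mol at ωB97M-V/def2-TZVP//B3LYP-D3(BJ)/def2-SVP in the gas phase, in electronic energy, above the separated molecules. That is my anchor.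

Now I go through the kinds of energy in turn. The first stop is a barrier of 16.8 kcal/mol at ωB97M-V/def2-TZVP//B3LYP-D3(BJ)/def2-SVP in the gas phase, in electronic energy with zero-point energy, above the separated molecules.

The enthalpy of activation is the enthalpy of the saddle point minus the enthalpy of the point where the count starts. I write down a barrier of 16.4 kcal/mol at ωB97M-V/def2-TZVP//B3LYP-D3(BJ)/def2-SVP in the gas phase, in enthalpy, above the separated molecules.

Then I note a barrier of 27.7 kcal/mol at ωB97M-V/def2-TZVP//B3LYP-D3(BJ)/def2-SVP in the gas phase, in free energy (harmonic, 1 atm), above the separated molecules. Beside that, at B3LYP-D3(BJ)/def2-SVP in the gas phase, free energy (harmonic, 1 atm) in place of electronic energy raises the barrier, counted from the separated molecules, by 11.2 kcal/mol.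

Next I arrive at a barrier of 28.7 kcal/mol at ωB97M-V/def2-TZVP//B3LYP-D3(BJ)/def2-SVP in the gas phase, in free energy (low modes after Grimme, 1 atm), above the separated molecules.

For the harmonic treatment at the other standard state I have a barrier of 25.8 kcal/mol at ωB97M-V/def2-TZVP//B3LYP-D3(BJ)/def2-SVP in the gas phase, in free energy (harmonic, 1 M), above the separated molecules. For the low-mode treatment at that same standard state I have a barrier of 26.8 kcal/mol at ωB97M-V/def2-TZVP//B3LYP-D3(BJ)/def2-SVP in the gas phase, in free energy (low modes after Grimme, 1 M), above the separated molecules.

So far every count began at one place. Where else can it begin? The two partners can form a complex, and counting from that minimum I get a barrier of 20.5 kcal/mol at ωB97M-V/def2-TZVP//B3LYP-D3(BJ)/def2-SVP in the gas phase, in electronic energy, above the complex of the two partners. The computed value from that same minimum is a barrier of 20.7 kcal/mol at ωB97M-V/def2-TZVP//B3LYP-D3(BJ)/def2-SVP in the gas phase, in free energy (harmonic, 1 M), above the complex of the two partners.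

How far apart do the two zeros lie? Counted from the complex of the two partners the barrier in electronic energy at B3LYP-D3(BJ)/def2-SVP in the gas phase is 8.5 kcal/mol higher than counted from the separated molecules. One caution: in a basis of this size each partner borrows the other's basis functions once the two are close, which lowers the complex and the transition state by a few kcal/mol against the separated molecules (basis-set superposition).

Where does the step lead? The step has a -27.9 kcal/mol reaction energy at ωB97M-V/def2-TZVP//B3LYP-D3(BJ)/def2-SVP in the gas phase, in electronic energy, between the minima at the two ends of the path. The path has a -25.2 kcal/mol reaction energy at B3LYP-D3(BJ)/def2-SVP in the gas phase, in electronic energy, between the minima at the two ends of the path.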